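The work in `Clc1ccc([N:4]=[N+:7]=[N-:2])cc1.C=CC(=O)[CH:6]=[CH2:5]>>C=CC(=O)[C@@H:6]1[N:2]=[N:7][N:4](c2ccc(Cl)cc2)[CH2:5]1` is two new bonds, N4-C5 and N2-C6. Nothing drawn breaks outright. N4-N7 drops to a single bond, and C5-C6 drops to a single bond as well. N4 carries the chlorophenyl ring and C6 carries the carbonyl group, while the other vinyl group on that carbonyl stays as drawn. The product ring holds five atoms as drawn: C5, C6, N2, N7 and N4.

As drawn, from left to right, this step is a 1,3-dipolar cycloaddition of an azide to an alkene.

A synthetic chemist wants a plain number for the climb to those two bonds, and wants to know how much that number depends on the level named beside it. The saddle point and the minima on both sides were optimised at B3LYP-D3(BJ)/def2-SVP, and every other level here is a single point on those same structures. At the saddle point the reacting atoms form a ring of five atoms. Its shape is s-cis: the oxygen of the non-reacting carbonyl group on C6 lies on the same side of its bond to C6 as the double bond C5-C6.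

How high is the barrier on these structures? How much energy separates the two sides? What does each other level give for both?

Unless something else is named, an energy here is an electronic energy at B3LYP-D3(BJ)/def2-SVP in the gas phase and a barrier is counted from the separated molecules. The starting point is a barrier of 9.2 kcal/mol in electronic energy above the separated molecules at B3LYP-D3(BJ)/def2-SVP in the gas phase. The two sides of the step stand at a -28.3 kcal/mol reaction energy in electronic energy between the separate, relaxed molecules of the two sides at B3LYP-D3(BJ)/def2-SVP in the gas phase.

Now keep the name of the functional and swap the basis set. The step then shows a barrier of 8.1 kcal/mol in electronic energy above the separated molecules at B3LYP-D3(BJ)/6-31G(d)//B3LYP-D3(BJ)/def2-SVP in the gas phase. With B3LYP-D3(BJ)/def2-SVP as the reference, B3LYP-D3(BJ)/6-31G(d)//B3LYP-D3(BJ)/def2-SVP gives a barrier, counted from the separated molecules, that is 1.1 kcal/mol lower, in electronic energy in the gas phase. For the two sides, this basis set gives a -29.8 kcal/mol reaction energy in electronic energy between the separate, relaxed molecules of the two sides at B3LYP-D3(BJ)/6-31G(d)//B3LYP-D3(BJ)/def2-SVP in the gas phase.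

The next two levels carry the same functional name with the dispersion term taken off, one for each basis set. The step now shows a barrier of 16.2 kcal/mol in electronic energy above the separated molecules at B3LYP/def2-SVP//B3LYP-D3(BJ)/def2-SVP in the gas phase. With B3LYP-D3(BJ)/def2-SVP as the reference, B3LYP/def2-SVP//B3LYP-D3(BJ)/def2-SVP gives a barrier, counted from the separated molecules, that is 7.0 kcal/mol higher, in electronic energy in the gas phase. Its two sides stand at a -22.0 kcal/mol reaction energy in electronic energy between the separate, relaxed molecules of the two sides at B3LYP/def2-SVP//B3LYP-D3(BJ)/def2-SVP in the gas phase.

With the other basis set, the step comes out at a barrier of 15.0 kcal/mol in electronic energy above the separated molecules at B3LYP/6-31G(d)//B3LYP-D3(BJ)/def2-SVP in the gas phase. With B3LYP-D3(BJ)/def2-SVP as the reference, B3LYP/6-31G(d)//B3LYP-D3(BJ)/def2-SVP gives a barrier, counted from the separated molecules, that is 5.8 kcal/mol higher, in electronic energy in the gas phase. Its reaction side gives a -23.5 kcal/mol reaction energy in electronic energy between the separate, relaxed molecules of the two sides at B3LYP/6-31G(d)//B3LYP-D3(BJ)/def2-SVP in the gas phase.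

The last level brings a different functional and a different basis set at once. On the same structures it gives a barrier of 14.1 kcal/mol in electronic energy above the separated molecules at M06-2X/6-311+G(d,p)//B3LYP-D3(BJ)/def2-SVP in the gas phase. For the two sides there is a -31.3 kcal/mol reaction energy in electronic energy between the separate, relaxed molecules of the two sides at M06-2X/6-311+G(d,p)//B3LYP-D3(BJ)/def2-SVP in the gas phase. With B3LYP-D3(BJ)/def2-SVP as the reference, M06-2X/6-311+G(d,p)//B3LYP-D3(BJ)/def2-SVP gives a barrier, counted from the separated molecules, that is 4.9 kcal/mol higher, in electronic energy in the gas phase.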